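Which groups sit on the reacting atoms, read straight off the drawing: `C[C@@:2]1(c2ccc(Br)cc2)[CH2:4][C:9](=O)[O:5]1>>C[C:2](c1ccc(Br)cc1)=[CH2:4].O=[C:9]=[O:5]`. The step drawn here, read from left to right, is a loss of carbon dioxide from a beta-lactone ([2+2] cycloreversion to an alkene).

C2 carries a methyl group and a para-bromophenyl group, bears no hydrogen and is the stereocentre of the reactant. Its two remaining bonds go to C4 and O5. C4 is a methylene carbon joined to C2 and C9. C9 is the carbonyl carbon of the lactone, with its exocyclic oxygen, and its two single bonds go to C4 and O5. O5 is the ester oxygen between C9 and C2. C2, C4, C9 and O5 make up a four-membered ring.

Two bonds break: C4-C9 and C2-O5. C4-C2 rises to a double bond, which makes C4 the methylene end of the alkene and leaves the methyl and para-bromophenyl groups together on C2. That alkene has no stereocentre. O5-C9 rises to a double bond, and C9 departs with both of its oxygens as carbon dioxide.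

One level serves throughout, B3LYP-D3(BJ)/def2-SVP, and the energies are electronic; barriers are heights above the reactant at its lowest located minimum; every structure stays as optimised in the gas phase; a solvent model changes the energy alone. For this step a barrier of 30.7 kcal/mol in the gas phase stands beside one of 24.1 kcal/mol in a conductor-like polarizable continuum model of acetonitrile: the change of medium shifts the barrier by -6.6 kcal/mol. Looking at all 172 counted steps of this class, the shifts centre on a median of -4.1 kcal/mol, with eight of ten inside -6.8 kcal/mol to -0.6 kcal/mol; this step is one of the counted; it lies within that span. As for a further step of this class, the barrier in the gas phase less 4.1 kcal/mol serves as the estimate of the one in the conductor-like model of acetonitrile; that estimate has a margin of 3.5 kcal/mol, the farthest that the span runs from its median; the margin tells how well the one medium's barrier can stand in for the other's, nothing on the continuum model's accuracy; the margin of this class is larger than half of its median shift (3.5 kcal/mol against 4.1 kcal/mol): in eight of ten counted steps the barrier shifts the same way, by -6.8 kcal/mol at one end and -0.6 kcal/mol at the other. Carried out on this step, the rule gives 30.7 kcal/mol less 4.1 kcal/mol, that is 26.6 kcal/mol; in the conductor-like model of acetonitrile the calculation finds 24.1 kcal/mol, so that 2.5 kcal/mol lies between the two, inside the margin; the barrier in the gas phase, left as it is, lies 6.6 kcal/mol from the value computed in the conductor-like model of acetonitrile.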